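Here is the step on the board, drawn with its labels: `c1(-c2ccncc2[C:6]#[CH:8])csc(n1)Nc1cccc(c1)C.COc1ccc([N:3]=[N+:4]=[N-:5])cc1>>c1c(C)cc(Nc2scc(-c3c(cncc3)-[c:6]3[cH:8][n:3](-c4ccc(cc4)OC)[n:4][n:5]3)n2)cc1`. What sits on the reacting atoms? In the substrate, C8 is the terminal alkyne carbon and carries a hydrogen, while C6 carries a pyridine ring whose neighbouring ring carbon bears a thiazole ring. In the anisyl azide, N3 carries a para-methoxyphenyl ring, N4 is the middle nitrogen, and N5 is the bare terminal nitrogen. Which bonds have to form? C8-N3 and C6-N5 are the two new bonds. The product holds a new five-membered ring. The reaction is a cycloaddition of an azide to a terminal alkyne that gives the 1,4-triazole.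

What would you expect from the drawing? The forecaster was given the structures, the bonds that change, the method and what was asked, but no number. The forecaster reasoned that the barrier would come mainly from bending the azide and the alkyne. It thought that the electron-poor pyridine ring and the electron-rich methoxyphenyl group would ease the barrier slightly. Dispersion attraction between the two aromatic partners should pull the barrier down a bit. The forecaster argued that the open terminal carbon C8 would carry the larger orbital coefficient, so it expected C8-N3 to be the shorter forming bond. C6-N5 at the aryl-bearing carbon should be the longer one.

Now you can turn to the calculation. Geometries and energies rest on the neural network potential OrbMol v2. The potential approximates ωB97M-V/def2-TZVPD. Energies and geometries both include a correction from a small network taught on similar steps at the potential's target DFT level. Barriers count from the separate molecules, in gas-phase electronic energy.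

What do the two forming bonds look like at the saddle point? The optimised structure has C8-N3 measuring 2.12 Å and C6-N5 at 2.16 Å at the saddle point. Take the bond at the terminal carbon: the forecast of 2.12 Å for C8-N3 proved right to the printed digit. The forecast of 2.22 Å for C6-N5 turned out 0.06 Å too long.

Wiberg bond orders and charges come from GFN2-xTB. How far has each bond changed at this point? The two forming bonds show C8-N3 with a bond order of 0.27 at the saddle and C6-N5 with a bond order of 0.25. The triple bond and the azide unit show C8-C6 with a bond order of 2.52, N3-N4 with a bond order of 1.44 and N4-N5 with a bond order of 2.10. Now compare the product, where you find a C8-N3 length of 1.35 Å at the path's product end and C6-N5 measuring 1.36 Å at the product end.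

So how high is the step? The calculation arrives at a 16.4 kcal/mol barrier. The blind forecast of 18.0 kcal/mol for the barrier proved 1.6 kcal/mol too high. And where does the step finish? The two sides differ by a -77.5 kcal/mol reaction energy, between the separated, relaxed molecules of the two sides. The barrier rests on a single starting conformer.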